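Let's draw both rings on the board, `COC(=O)c1ccc([CH:8]2[CH:5]=[CH:4][CH2:3][CH:9]=[CH:2]2)cc1` and `[CH:4]1=[CH:5][CH:8](c2ccco2)[CH:2]=[CH:9][CH2:3]1`. In each one, C8 carries H8 and the aryl group, and C3 across the ring carries H3 beside a second hydrogen that stays put. C8 and C3 are linked through the drawn double bonds C5-C4 and C9-C2. What we vary is the group on C8: 4-(methoxycarbonyl)phenyl in one member, 2-furyl in the other. That group sits directly on an atom that gives up a bond, and it stays there in the product. H8-H3 forms, while H8-C8 and C3-H3 break.

From the structures one would expect negative charge to build at C8 as H8 leaves. A group able to accept that charge should lower the barrier. The forecaster reasoned that the ester-bearing phenyl group would accept charge through its para ester and would stabilise the growing conjugation. The forecaster thought that the 2-furyl group would donate charge and help less at C8. The forecaster judged that the difference would be small because the group would act from outside the changing ring. The forecaster expected the 4-(methoxycarbonyl)phenyl member to have the lower barrier.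

The level is ωB97M-V/def2-TZVP//B3LYP-D3(BJ)/def2-SVP in the gas phase and the energies are given in electronic energy, unless something else is named; a barrier is counted from the reactant at its lowest located minimum. The blind forecast that the 4-(methoxycarbonyl)phenyl member would have the lower barrier does not hold: the barrier in electronic energy above the reactant at its lowest located minimum at ωB97M-V/def2-TZVP//B3LYP-D3(BJ)/def2-SVP in the gas phase for the 2-furyl member, 47.3 kcal/mol, is lower than that for the 4-(methoxycarbonyl)phenyl member, 48.7 kcal/mol. And the size of the gap: the blind forecast of 1.5 kcal/mol for the gap by which the 4-(methoxycarbonyl)phenyl member would lie below the other, both barriers taken in electronic energy above the reactant at its lowest located minimum at ωB97M-V/def2-TZVP//B3LYP-D3(BJ)/def2-SVP in the gas phase, came out 2.9 kcal/mol too large. In the calculation, the barrier in electronic energy above the reactant at its lowest located minimum at ωB97M-V/def2-TZVP//B3LYP-D3(BJ)/def2-SVP in the gas phase of the 2-furyl member lies 1.4 kcal/mol below that of the 4-(methoxycarbonyl)phenyl member.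

Now we look at each member's transition state. The group stands on C8. The next bond to ask about is H8-C8, and then its partner C3-H3. Bond orders are Wiberg bond orders in the IAO basis, at B3LYP-D3(BJ)/def2-SVP. At the transition state of the 4-(methoxycarbonyl)phenyl member, H8-C8 and C3-H3 are about equally far along, and H8-C8 and C3-H3 are about equally far along at the transition state of the 2-furyl member. Setting the two saddle points side by side, the two members are about the same in the mean share of their change in bond order that the three forming and breaking bonds have made, the share of its change in bond order that H8-H3 has made, the share of its change in bond order that H8-C8 has made, the share of its change in bond order that C3-H3 has made and the synchronicity, all at the transition state. The transition state is central in both members.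

The step ends at `COC(=O)c1ccc(-c2ccccc2)cc1` or `c1ccc(-c2ccco2)cc1`, each with a molecule of dihydrogen. The reaction energy in electronic energy between the separate, relaxed molecules of the two sides at ωB97M-V/def2-TZVP//B3LYP-D3(BJ)/def2-SVP in the gas phase for the 4-(methoxycarbonyl)phenyl member, -1.7 kcal/mol, is higher than that for the 2-furyl member, -3.0 kcal/mol. We end on the pair of barriers from the geometry's own level: the barrier in electronic energy above the reactant at its lowest located minimum at B3LYP-D3(BJ)/def2-SVP in the gas phase for the 2-furyl member, 42.8 kcal/mol, is lower than that for the 4-(methoxycarbonyl)phenyl member, 45.2 kcal/mol.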